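How much does the barrier of this step depend on the calculation behind it, and what should I allow for on the next step of its kind?

Start with the groups on the reacting atoms in `COC(=O)[c:3]1nc[cH:2][n:9][n:7]1.CCO[C:1]#[CH:8]>>CCO[c:1]1[c:3](C(=O)OC)nc[cH:2][cH:8]1.[N:9]#[N:7]`. The first molecule is a methyl ester of a six-membered ring that holds three nitrogens and three carbons. The ester group sits on C3, and C2, across the ring from C3, bears a hydrogen. One ring path from C3 to C2 runs through N7 and N9, which are bonded to each other. The other runs through the third ring nitrogen and an unlabelled ring carbon. The second molecule is an alkyne: C1 bears the ethoxy group through its oxygen, and C8, the other end of the triple bond, bears a hydrogen.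

As drawn, from left to right, this step is a Diels-Alder reaction of a triazine or pyridazine with an alkyne in which dinitrogen leaves in the same kinetic step. From the saddle point the path followed at this level leads down to the aromatic ring and dinitrogen and passes the bicyclic adduct's geometry without stopping at a minimum.

Two new carbon-carbon bonds form: C3-C1 joins the ester-bearing ring carbon to the ethoxy-bearing alkyne carbon, and C2-C8 joins the other reacting ring carbon to the hydrogen-bearing alkyne end. Two ring bonds break, C3-N7 and N9-C2, and the N7-N9 pair leaves as dinitrogen. What is new in the product is a six-membered ring with a single nitrogen, a pyridine, in which C1 and C8 stand where N7 and N9 stood. The ethoxy group on C1 is now next to the ester group on C3.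

Gas phase, electronic energies, barriers from the separated molecules; the geometries come from B3LYP-D3(BJ)/def2-SVP. Between M06-2X/def2-TZVP and ωB97M-V/def2-TZVP this step's barrier moves by -0.3 kcal/mol: from 21.1 kcal/mol to 20.8 kcal/mol. The median move among 296 steps of its class computed alike is -0.5 kcal/mol; eight of ten of those steps lie between -1.0 kcal/mol and -0.1 kcal/mol: this step lies inside that span. At -0.5 kcal/mol the class's median move adds little, so the allowance matters most; the barrier at ωB97M-V/def2-TZVP of a next step computed alike is estimated by its barrier at M06-2X/def2-TZVP with the class's median added, give or take 0.5 kcal/mol: among the steps counted the allowance covered eight of ten or more. With no median added, this step's two barriers, 21.1 kcal/mol and 20.8 kcal/mol, are 0.3 kcal/mol apart; once the median is added the distance is 0.2 kcal/mol (the sum: 20.6 kcal/mol): within the allowance. This step is one of the 296 steps counted.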